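Start with what sits on the reacting atoms. In `COC(=O)[C:1](C#N)=[N+:6]=[N-:5]` the diazo carbon C1 carries a methyl ester group and a cyano group, and the chain runs on through N6 to the terminal nitrogen N5. In `C[C:9]#[C:7]C=O` the alkyne carbon C9 bears a methyl group and C7 bears the aldehyde group. Two new bonds are needed, C1-C9 forms and N5-C7 forms, and they close the ring drawn in `COC(=O)[C@:1]1(C#N)[N:6]=[N:5][C:7](C=O)=[C:9]1C`. In that product C1 has four carbon or nitrogen neighbours, and the aldehyde group is still attached to the ring double bond.

The forecaster reasoned that the ester and cyano groups on C1 stabilise the diazo compound and make it a weak nucleophile. It reasoned that the gap between the frontier orbitals of the two molecules would therefore stay wide. The methyl group on C9 was expected to add some hindrance where that carbon meets C1, so the forecaster expected a climb above that of an unsubstituted diazo compound with an activated alkyne. For the energy released, the forecaster argued that two pi bonds are exchanged for two sigma bonds and that the aldehyde would keep its conjugation. It thought the azo unit and the quaternary carbon would take something away from that gain.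

Before any energy, the convention: barriers are counted from the separated molecules; unless something else is named they are given in electronic energy, in the gas phase, at ωB97M-V/def2-TZVP//B3LYP-D3(BJ)/def2-SVP. For the saddle point the calculation finds a barrier in electronic energy above the separated molecules at ωB97M-V/def2-TZVP//B3LYP-D3(BJ)/def2-SVP in the gas phase that comes to 20.4 kcal/mol. On the height of the climb, the blind forecast of 23.0 kcal/mol for the barrier in electronic energy above the separated molecules at ωB97M-V/def2-TZVP//B3LYP-D3(BJ)/def2-SVP in the gas phase lies 2.6 kcal/mol over the calculated value. The ring closure comes with a reaction energy in electronic energy between the separate, relaxed molecules of the two sides at ωB97M-V/def2-TZVP//B3LYP-D3(BJ)/def2-SVP in the gas phase that comes to -44.0 kcal/mol. The blind forecast of -42.0 kcal/mol for the reaction energy in electronic energy between the separate, relaxed molecules of the two sides at ωB97M-V/def2-TZVP//B3LYP-D3(BJ)/def2-SVP in the gas phase lies 2.0 kcal/mol over the calculated value and counts as a hit.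

The same saddle point can be quoted in other kinds of energy. With vibrations in the ground state added, going from electronic energy to electronic energy with zero-point energy at B3LYP-D3(BJ)/def2-SVP in the gas phase moves the barrier, counted from the separated molecules, by 0.8 kcal/mol, which counts as about the same. For the thermal step, going from electronic energy to enthalpy at B3LYP-D3(BJ)/def2-SVP in the gas phase moves the barrier, counted from the separated molecules, by 0.3 kcal/mol, which counts as about the same. The free energy is the next kind, and going from electronic energy to free energy (harmonic, 1 atm) at B3LYP-D3(BJ)/def2-SVP in the gas phase raises the barrier, counted from the separated molecules, by 14.0 kcal/mol. With the soft vibrations handled separately, the result is a barrier in free energy (low modes after Grimme, 1 atm) above the separated molecules at ωB97M-V/def2-TZVP//B3LYP-D3(BJ)/def2-SVP in the gas phase that comes to 34.9 kcal/mol. The standard state of a free energy names the concentration or pressure at which every species is taken, and for dissolved species the usual choice is one mole per litre. On that choice the computed value is a barrier in free energy (low modes after Grimme, 1 M) above the separated molecules at ωB97M-V/def2-TZVP//B3LYP-D3(BJ)/def2-SVP in the gas phase that comes to 33.0 kcal/mol.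

What remains is the starting point of the count. The two molecules can first form a complex, and from there the optimised structures give a barrier in electronic energy above the complex of the two partners at ωB97M-V/def2-TZVP//B3LYP-D3(BJ)/def2-SVP in the gas phase that comes to 27.5 kcal/mol.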